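`C[C:5]#[N+:6][C-:7](c1ccc(Br)cc1)[CH:9]=[CH2:2]>>C[C:5]1=[N:6][C:7](c2ccc(Br)cc2)=[CH:9][CH2:2]1`

`CO[C-:7]([CH:9]=[CH2:2])[N+:6]#[C:5]C>>CO[C:7]1=[CH:9][CH2:2][C:5](C)=[N:6]1`

As drawn, from left to right, either reaction is a 1,5-electrocyclisation of a C-vinyl nitrile ylide.

The two structures differ in one group, the group on C7: the 4-bromophenyl member bears a 4-bromophenyl group there, joined through a ring carbon, and the methoxy member bears a methoxy group, joined through its oxygen. Everything else in the two reactants is identical. Each holds an open chain of five atoms, C5, N6, C7, C9 and C2. C5 carries a methyl group and is triply bonded to N6, which has a formal positive charge; C7 has the formal negative charge; C9 and C2 make up the vinyl group, with C2 as its terminal methylene. In both reactions the chain closes to a ring: C5-C2 forms, and no bond is drawn as breaking. C9-C2 drops to a single bond, C7-C9 rises to a double bond, and the link between C5 and N6, triple in the reactant, is a double bond in the product. The varied group stands on neither end of the new bond. C7 is bonded to N6 and C9, the neighbours of C5 and C2, and it keeps its three neighbours throughout. Each product is a neutral five-membered ring, with a methyl group on C5, a methylene at C2 and the varied group on C7.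

The zero of both barriers is the reactant at its lowest located minimum; one set of geometries, from the gas phase, serves both media; two barriers that lie 1.0 kcal/mol or less apart count as too close to call; every barrier below is an electronic energy at B3LYP-D3(BJ)/def2-SVP.

The 4-bromophenyl member comes to a barrier of 11.4 kcal/mol in the gas phase, the methoxy member to one of 10.1 kcal/mol, a gap of 1.3 kcal/mol with the methoxy member as the lower.

The barriers in a conductor-like polarizable continuum model of toluene are 11.2 kcal/mol for the 4-bromophenyl member and 10.0 kcal/mol for the methoxy member; the methoxy member's is the lower by 1.2 kcal/mol.

Going from the gas phase to the conductor-like model of toluene, the barrier of the 4-bromophenyl member moves by -0.2 kcal/mol, that of the methoxy member by -0.1 kcal/mol; the gap, the methoxy member's barrier less the 4-bromophenyl member's, goes from -1.3 kcal/mol to -1.2 kcal/mol: a move of 0.1 kcal/mol.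

Among 112 counted pairs that 98 reactions of the class form, the median size of a barrier's move is 0.1 kcal/mol, that of a gap's move 0.1 kcal/mol; 0.3 kcal/mol or less is the move of eight gaps in ten; among the 57 pairs with a called gap in the gas phase the order is the same in the conductor-like model of toluene for 53, the other way round for none and too close to call for 4; the count takes in this pair too.

Where a further pair of the class comes in, the gap in the conductor-like model of toluene is estimated as the gap in the gas phase, plus or minus 0.3 kcal/mol in eight cases of ten; a barrier's own median move, 0.1 kcal/mol, does not exceed a gap's 0.1 kcal/mol; these numbers are on the change of medium alone, not on how true the continuum model is.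

Here the gap moves by 0.1 kcal/mol, which is within the allowance of 0.3 kcal/mol; and the order stands: the lower barrier is the methoxy member's in the gas phase and in the conductor-like model of toluene.

How often such an estimate holds was counted on some computed cases of the class; for further cases it may hold less often.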